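How far does the barrier of this step differ from one level of theory to the next?

Let us start with the structures, before any energy: `FC(F)[C:9]#[N+:6][S-:2].C[C:3](C)=[N:4]CC#N>>C[C:3]1(C)[C:9](C(F)F)=[N:6][S:2][N:4]1CC#N`. On the left, C9 carries a difluoromethyl group and is triply bonded to N6, which bears a positive charge. N6 is bonded to S2, which bears a negative charge. In the other molecule, C3 carries two methyl groups and is doubly bonded to N4, and N4 carries a cyanomethyl group. Across the arrow, C9-C3 and S2-N4 are the two new bonds, and a five-membered ring closes through C3, C9, N6, S2 and N4. Then C3-N4 drops to a single bond, and C9-N6 is drawn as a double bond in the product.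

The step drawn here, read from left to right, is a 1,3-dipolar cycloaddition of a nitrile sulfide to an imine. This way round is computed here as a rival to the other one; whether partners of these two kinds take it in an experiment is not said here.

The saddle point and the minima on both sides were optimised at B3LYP-D3(BJ)/def2-SVP, and every other level here is a single point on those geometries. Two questions are open now. What barrier and reaction energy does the geometry's own level give? And what do the other levels give on the same structures?

Unless something else is named, an energy here is an electronic energy at B3LYP-D3(BJ)/def2-SVP in the gas phase, and a barrier is counted from the separated molecules. For the saddle point, the calculation has a 7.0 kcal/mol barrier in electronic energy above the separated molecules at B3LYP-D3(BJ)/def2-SVP in the gas phase. The step as a whole comes out with a reaction energy of -34.0 kcal/mol in electronic energy between the separate, relaxed molecules of the two sides at B3LYP-D3(BJ)/def2-SVP in the gas phase.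

Two of the other levels share a functional and differ in basis set, and we can take those one after the other. The first of the pair assigns this saddle point a 12.4 kcal/mol barrier in electronic energy above the separated molecules at M06-2X/6-311+G(d,p)//B3LYP-D3(BJ)/def2-SVP in the gas phase. For the two ends of the step, it has a reaction energy of -38.0 kcal/mol in electronic energy between the separate, relaxed molecules of the two sides at M06-2X/6-311+G(d,p)//B3LYP-D3(BJ)/def2-SVP in the gas phase. Measured against the geometry's own level, going from B3LYP-D3(BJ)/def2-SVP to M06-2X/6-311+G(d,p)//B3LYP-D3(BJ)/def2-SVP, in electronic energy in the gas phase, raises the barrier, counted from the separated molecules, by 5.4 kcal/mol.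

What does the second basis set give? The same saddle point now has a 14.8 kcal/mol barrier in electronic energy above the separated molecules at M06-2X/def2-TZVP//B3LYP-D3(BJ)/def2-SVP in the gas phase. The two ends stand at a reaction energy of -37.4 kcal/mol in electronic energy between the separate, relaxed molecules of the two sides at M06-2X/def2-TZVP//B3LYP-D3(BJ)/def2-SVP in the gas phase. Against the starting level, going from B3LYP-D3(BJ)/def2-SVP to M06-2X/def2-TZVP//B3LYP-D3(BJ)/def2-SVP, in electronic energy in the gas phase, raises the barrier, counted from the separated molecules, by 7.8 kcal/mol.

That leaves a different functional, on the same geometries. Here the saddle point has a 16.7 kcal/mol barrier in electronic energy above the separated molecules at ωB97X-D/def2-TZVP//B3LYP-D3(BJ)/def2-SVP in the gas phase. The ends of the step stand at a reaction energy of -36.7 kcal/mol in electronic energy between the separate, relaxed molecules of the two sides at ωB97X-D/def2-TZVP//B3LYP-D3(BJ)/def2-SVP in the gas phase. Finally, going from B3LYP-D3(BJ)/def2-SVP to ωB97X-D/def2-TZVP//B3LYP-D3(BJ)/def2-SVP, in electronic energy in the gas phase, raises the barrier, counted from the separated molecules, by 9.7 kcal/mol.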